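`[CH2:7]=[N+:9]=[N-:3].CC(=O)O[CH:4]=[C:2](C)C`

Look at the ring of five atoms in which everything happens: C7, N9 and N3 from one molecule, C4 and C2 from the other. The three-atom partner is `[CH2:7]=[N+:9]=[N-:3]`, with a methylene end at C7, a formally positive N9 in the middle and a formally negative N3 at the other end. The two-atom partner is `CC(=O)O[CH:4]=[C:2](C)C`. Here C4 carries the acetoxy group and one hydrogen, and C2 carries two methyl groups.

What has to happen for the ring to close? C7-C4 forms, and N3-C2 forms. That is all the bond making there is. C4-C2 drops to a single bond, and C7-N9 drops to a single bond as well. You end up with `CC(=O)O[C@H:4]1[CH2:7][N:9]=[N:3][C:2]1(C)C`, in which both formal charges are gone and the two nitrogen atoms are joined by a double bond.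

Now the questions you are left with. How high is the saddle point above the two molecules you started from? And does that height stay put when the same geometries are handed to another method?

Before any energy, you need to know what is being quoted: what follows is electronic energy at ωB97M-V/def2-TZVP on geometries from B3LYP-D3(BJ)/def2-SVP in the gas phase wherever nothing else is named, with each barrier counted from the separated molecules. For this ring closure the calculation finds a barrier in electronic energy above the separated molecules at ωB97M-V/def2-TZVP//B3LYP-D3(BJ)/def2-SVP in the gas phase that comes to 18.4 kcal/mol.

What do the other methods make of the same structures? Set side by side, with the saddle point and the minima on both sides kept as optimised at B3LYP-D3(BJ)/def2-SVP, the barrier in electronic energy above the separated molecules in the gas phase comes to 15.0 kcal/mol at B3LYP-D3(BJ)/def2-SVP, 17.4 kcal/mol at B3LYP-D3(BJ)/def2-TZVP, 14.6 kcal/mol at PBE0-D3(BJ)/def2-SVP, 16.5 kcal/mol at PBE0-D3(BJ)/def2-TZVP and 18.4 kcal/mol at ωB97M-V/def2-TZVP.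

You can also read each one against the method that supplied the geometries. Keep the functional and change the basis set: going from B3LYP-D3(BJ)/def2-SVP to B3LYP-D3(BJ)/def2-TZVP//B3LYP-D3(BJ)/def2-SVP, in electronic energy in the gas phase, raises the barrier, counted from the separated molecules, by 2.5 kcal/mol. Keep the basis set and change the functional: going from B3LYP-D3(BJ)/def2-SVP to PBE0-D3(BJ)/def2-SVP//B3LYP-D3(BJ)/def2-SVP, in electronic energy in the gas phase, moves the barrier, counted from the separated molecules, by 0.4 kcal/mol, which counts as about the same. And if you change both at once? Then going from B3LYP-D3(BJ)/def2-SVP to PBE0-D3(BJ)/def2-TZVP//B3LYP-D3(BJ)/def2-SVP, in electronic energy in the gas phase, raises the barrier, counted from the separated molecules, by 1.5 kcal/mol.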